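The question is which bonds change in the step `C[BH-:8](C)[O+:5]=[C:7](C)C1CCC1>>C[B:8](C)[O:5][C@@H:7](C)C1CCC1`, and what barrier that step has. On the boron side of the reactant, B8 carries two methyl groups and H8, and its fourth bond goes to O5. On the carbon side, C7 carries a methyl group and a cyclobutyl group, and a double bond joins it to O5. The cyclobutyl group is a saturated ring of four carbon atoms, attached through one ring carbon. As drawn, from left to right, this step is a hydride shift from boron to carbon in the Lewis adduct of a borane and a carbonyl compound.

The reactant `C[BH-:8](C)[O+:5]=[C:7](C)C1CCC1` is neutral overall, with a formal negative charge on B8 and a formal positive charge on O5. O5 is the link between the two halves of the molecule, bonded to both B8 and C7. H8 is the one hydrogen on B8, and C7 carries none in the reactant. Of the bonds drawn, one breaks and one forms. B8-H8 breaks and the new bond H8-C7 forms, so H8 passes from boron to carbon. C7-O5 drops to a single bond. B8-O5 is drawn as a single bond on both sides. The three methyl groups and the cyclobutyl ring are drawn unchanged.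

New in the product `C[B:8](C)[O:5][C@@H:7](C)C1CCC1` is the bond to H8 at carbon: C7 now bears four different substituents, namely O5, the former H8, a methyl group and the cyclobutyl group, and it is drawn with a defined configuration. B8 now bears three groups, two methyl groups and O5, and both B8 and O5 are drawn neutral.

Barriers from the reactant at its lowest located minimum, in electronic energy, in the gas phase, on geometries optimised at B3LYP-D3(BJ)/def2-SVP. The barrier of this step: 15.1 kcal/mol at B3LYP/def2-SVP; 13.3 kcal/mol at B3LYP-D3(BJ)/def2-SVP; the move, -1.8 kcal/mol. That move has a median of -1.0 kcal/mol in its class (151 steps computed alike) and runs from -1.8 kcal/mol to -0.5 kcal/mol in eight of ten: this step lies at the lower edge of that span. Add the class's median to a barrier at B3LYP/def2-SVP: in eight of ten or more of these steps the sum lay within 0.8 kcal/mol of the barrier at B3LYP-D3(BJ)/def2-SVP; on a next step of the class allow for as much. For this step the sum is 14.1 kcal/mol and the barrier at B3LYP-D3(BJ)/def2-SVP 13.3 kcal/mol: 0.8 kcal/mol apart, within the allowance; with nothing added the two barriers lie 1.8 kcal/mol apart; this step is one of the 151 steps counted.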